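In `COC(OC)[C@H:7](C)[C:4](=O)[N:2]=[N+:9]=[N-:6]>>COC(OC)[C@H:7](C)[N:2]=[C:4]=O.[N:9]#[N:6]` the carbonyl carbon C4 stands between the stereocentre C7 and the azide chain N2, N9, N6. Besides C4, C7 carries a hydrogen, a methyl group and a dimethoxymethyl group, whose two methoxy oxygens lie one carbon away from it.

The step drawn here, read from left to right, is a Curtius rearrangement.

What is each molecule? On the left stands one molecule, the acyl azide `COC(OC)[C@H:7](C)[C:4](=O)[N:2]=[N+:9]=[N-:6]`, with a formal positive charge on N9 and a formal negative charge on N6. On the right stand two: the isocyanate `COC(OC)[C@H](C)N=C=O` and dinitrogen `[N:9]#[N:6]`, which is made of N9 and N6. Neither product carries a formal charge.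

Which bonds are new and which are gone? C7-N2 is the one new bond. Two bonds break: C7-C4 and N2-N9.

What becomes of the bonds that stay? C4-N2, drawn single on the left, rises to a double bond, and C4 ends as the middle atom of the isocyanate group, with a double bond to N2 and a double bond to its oxygen. N9-N6, drawn double on the left, rises to a triple bond.

What is drawn at C7? It is a stereocentre on both sides, with N2 standing in the drawn position that C4 holds on the left.

In this class one molecule becomes two; geometries, harmonic frequencies and energies are all computed at B3LYP-D3(BJ)/def2-SVP in the gas phase; for both reaction energies the reactant side's energy is taken off the product side's: a difference between the separate, relaxed molecules of the two sides; 298.15 K, every species an ideal gas at 1 atm. The correction of this step is -12.1 kcal/mol: its reaction energy is -45.2 kcal/mol in electronic energy and -57.3 kcal/mol in free energy. The entropy term alone comes to -10.4 kcal/mol: two molecules move and turn freely where one did, and what was vibration is now free motion; zero-point energy and thermal enthalpy make up the other -1.7 kcal/mol of the correction. Leaving the class aside and counting all 8,144 computed steps in which one molecule becomes two, none larger than 24 non-hydrogen atoms, the corrections have their median at -15.1 kcal/mol; -17.1 kcal/mol to -13.3 kcal/mol holds four in five; for a similar step of a class not counted here: take 15.1 kcal/mol off its electronic reaction energy; margin 2.0 kcal/mol. That margin comes from the steps counted, most of which lose a small molecule, and does not hold for every class: many steps that split a molecule take off about 18 kcal/mol. Narrowed to this class (224 counted steps) the median correction is -12.7 kcal/mol and four in five fall between -13.3 kcal/mol and -12.0 kcal/mol; the step told here stands inside that range. The reaction energy in free energy of a further step of this class is estimated by its electronic reaction energy less 12.7 kcal/mol, the margin being 0.7 kcal/mol, that range's farthest reach from its median; both margins are on the correction between the two kinds of energy, neither on the level's own error. The coarser rule, worked on this step, gives -60.3 kcal/mol where the calculation has -57.3 kcal/mol: 3.0 kcal/mol apart, outside the coarser rule's margin of 2.0 kcal/mol. With the class known, -45.2 kcal/mol less 12.7 kcal/mol comes to -57.9 kcal/mol, which leaves 0.6 kcal/mol to the computed -57.3 kcal/mol, inside the class's margin of 0.7 kcal/mol; of the two the class's rule lands nearer. On the same geometries the more reliable ωB97M-V/def2-TZVP gives this step an electronic reaction energy of -54.3 kcal/mol.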